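Which groups sit on the atoms that react in `OC[C:5](/[CH:3]=[CH:4]\[CH:6]=[CH2:9])=[CH2:2]>>OC[C:5]1=[CH:3][CH:4]=[CH:6][CH2:9][CH2:2]1`? C2 and C9, the two atoms that join, are both methylene ends. The hydroxymethyl group sits on C5, next to C2.

The step drawn here, read from left to right, is a 6 pi electrocyclic ring closure.

What changes in the drawing? C9-C2 forms as the new bond. C5-C2, C4-C3 and C9-C6 each drop to a single bond, while C3-C5 and C6-C4 rise to double bonds.

What would one predict from the structures alone? The forecaster reasoned that the hydroxymethyl group would be largely a spectator on an internal carbon. The forecaster expected no strong push or pull at the forming bond. The barrier should then lie close to that of the bare chain. A further cost was expected on top: the lowest reactant minimum should be extended, and the coiled shape needed for closure should lie above it. For the overall energy, the forecaster reasoned that trading a pi bond for a new sigma bond would pay, and that lost conjugation and the cost of the ring would give part of that back. A net release of energy was expected.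

How high is the climb? The setting, unless another is named: electronic energy, ωB97M-V/def2-TZVP//B3LYP-D3(BJ)/def2-SVP, the gas phase, with a barrier measured from the reactant at its lowest located minimum. The calculation gives a barrier of 27.8 kcal/mol in electronic energy above the reactant at its lowest located minimum at ωB97M-V/def2-TZVP//B3LYP-D3(BJ)/def2-SVP in the gas phase.

The blind forecast of 31.0 kcal/mol for the barrier in electronic energy above the reactant at its lowest located minimum at ωB97M-V/def2-TZVP//B3LYP-D3(BJ)/def2-SVP in the gas phase was 3.2 kcal/mol too high.

Does the kind of energy move that figure? Zero-point vibration brings a barrier of 27.2 kcal/mol in electronic energy with zero-point energy above the reactant at its lowest located minimum at ωB97M-V/def2-TZVP//B3LYP-D3(BJ)/def2-SVP in the gas phase.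

The enthalpy of activation is the heat taken up at constant pressure in going from the reactant to the saddle point. For the enthalpy, the calculation has a barrier of 26.6 kcal/mol in enthalpy above the reactant at its lowest located minimum at ωB97M-V/def2-TZVP//B3LYP-D3(BJ)/def2-SVP in the gas phase. The barrier, counted from the reactant at its lowest located minimum, falls by 1.2 kcal/mol when enthalpy takes the place of electronic energy at B3LYP-D3(BJ)/def2-SVP in the gas phase.

Free energy comes next, with a barrier of 27.7 kcal/mol in free energy (harmonic, 1 atm) above the reactant at its lowest located minimum at ωB97M-V/def2-TZVP//B3LYP-D3(BJ)/def2-SVP in the gas phase. The low modes follow, with a barrier of 27.7 kcal/mol in free energy (low modes after Grimme, 1 atm) above the reactant at its lowest located minimum at ωB97M-V/def2-TZVP//B3LYP-D3(BJ)/def2-SVP in the gas phase. The standard state closes this series, with a barrier of 27.7 kcal/mol in free energy (harmonic, 1 M) above the reactant at its lowest located minimum at ωB97M-V/def2-TZVP//B3LYP-D3(BJ)/def2-SVP in the gas phase and a barrier of 27.7 kcal/mol in free energy (low modes after Grimme, 1 M) above the reactant at its lowest located minimum at ωB97M-V/def2-TZVP//B3LYP-D3(BJ)/def2-SVP in the gas phase.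

What do other functionals and basis sets say? On the geometries optimised at B3LYP-D3(BJ)/def2-SVP, the saddle point's and those of the minima on both sides, the barrier in electronic energy above the reactant at its lowest located minimum in the gas phase comes to 26.0 kcal/mol at B3LYP-D3(BJ)/def2-SVP, 27.1 kcal/mol at B3LYP/6-31G(d), 25.7 kcal/mol at B3LYP-D3(BJ)/6-31G(d) and 27.8 kcal/mol at ωB97M-V/def2-TZVP. Going from B3LYP-D3(BJ)/def2-SVP to B3LYP/6-31G(d)//B3LYP-D3(BJ)/def2-SVP, in electronic energy in the gas phase, raises the barrier, counted from the reactant at its lowest located minimum, by 1.1 kcal/mol. Going from B3LYP-D3(BJ)/def2-SVP to B3LYP-D3(BJ)/6-31G(d)//B3LYP-D3(BJ)/def2-SVP, in electronic energy in the gas phase, moves the barrier, counted from the reactant at its lowest located minimum, by 0.3 kcal/mol: the two values count as about the same.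

Where does the step lead? The ring closure shows a -23.1 kcal/mol reaction energy in electronic energy between the reactant and the product, each at its lowest located minimum at ωB97M-V/def2-TZVP//B3LYP-D3(BJ)/def2-SVP in the gas phase.

The blind forecast of -18.0 kcal/mol for the reaction energy in electronic energy between the reactant and the product, each at its lowest located minimum at ωB97M-V/def2-TZVP//B3LYP-D3(BJ)/def2-SVP in the gas phase was 5.1 kcal/mol too high.

The path shows a -28.4 kcal/mol reaction energy in electronic energy between the minima at the two ends of the path at ωB97M-V/def2-TZVP//B3LYP-D3(BJ)/def2-SVP in the gas phase.

It also shows a -27.3 kcal/mol reaction energy in electronic energy between the minima at the two ends of the path at B3LYP-D3(BJ)/def2-SVP in the gas phase.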